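Made and broken in `C[C:8](=O)[O:2][C:7](=O)[C:5](N)=O>>C[C:8](=O)[C:5](N)=O.O=[C:7]=[O:2]` are three bonds: C8-C5 forms, while C7-C5 and C8-O2 break. Sorted by what happens to the bonds, this step stands with steps that start from one molecule, from two public data sets, recomputed alike, in which likewise a carbon-carbon bond forms, a carbon-carbon bond breaks, a carbon-oxygen bond breaks and a carbon-oxygen single bond becomes a double bond. Of a structure only the changing bonds, and which of them have an atom in common, decide on membership; 10 non-hydrogen atoms is the largest member's size. The reactant is a mixed anhydride, with O2 as the bridging oxygen between C8 and C7. C8 is the carbonyl carbon of the acetyl group, bearing a methyl group and a doubly bonded oxygen. C7 is a carbonyl carbon bearing one doubly bonded oxygen, and its remaining bond runs to C5. C5 is the carbonyl carbon of a primary amide group, bearing an amino group and a doubly bonded oxygen. C5 and C8 are unbonded in the reactant, and two atoms, C7 and O2, lie between them along the chain. C7-O2, a single bond in the reactant, rises to a double bond. At the saddle point the reacting atoms C8, O2, C7 and C5 form a ring of four atoms. Two products result. The new C8-C5 bond gives a ketoamide, in which a ketone carbonyl at C8 is joined directly to the amide carbonyl at C5. C7 departs as carbon dioxide, bearing two doubly bonded oxygens, O2 among them. Geometries from B3LYP-D3(BJ)/def2-SVP; on them electronic energies in the gas phase, barriers from the minimum at the reactant end of the path. This step's barrier reads 63.1 kcal/mol at B3LYP/def2-SVP and 61.4 kcal/mol at B3LYP-D3(BJ)/def2-SVP, a move by -1.7 kcal/mol. Its class, 107 steps computed alike, has a median of -1.2 kcal/mol for that change, with eight of ten from -2.2 kcal/mol to -0.3 kcal/mol: this step lies inside that span. The barrier at B3LYP-D3(BJ)/def2-SVP of a next step computed alike is estimated by its barrier at B3LYP/def2-SVP with the class's median added, give or take 1.0 kcal/mol: eight of ten or more of the counted steps lay inside. Left as it stands, this step's 63.1 kcal/mol at B3LYP/def2-SVP lies 1.7 kcal/mol from its barrier at B3LYP-D3(BJ)/def2-SVP; the class's median added gives a sum of 61.9 kcal/mol, 0.5 kcal/mol away: within the allowance. This step is itself among the 107 steps counted.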